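In `C=C[C:6]#[N+:9][O-:7]` a vinyl group sits on C6, and C6 is joined by a triple bond to N9, which in turn carries O7; as drawn, N9 bears a formal positive charge and O7 a formal negative one. The chain C6, N9, O7 of this nitrile oxide unit thus has two ends, C6 and O7. In `C[C:3](F)=[CH2:5]` C3 carries a fluorine atom and a methyl group, and a double bond joins C3 to C5, a methylene end with two hydrogens. The alkene therefore offers two carbons with different groups: C3 has fluorine and methyl, C5 has hydrogen alone. The two partners combine to `C=C[C:6]1=[N:9][O:7][C@@:3](C)(F)[CH2:5]1`. In this product C6 is bonded to C5 and O7 is bonded to C3, so the ends of the chain meet the two alkene carbons and a five-membered ring closes, with C6, N9, O7, C3 and C5 in sequence around it. Two bonds form, C6-C5 and O7-C3. The triple bond of the chain becomes the carbon-nitrogen double bond of the ring, and the alkene double bond becomes a ring single bond. Oxygen thus ends up on the carbon that bears fluorine and methyl, and the methylene carbon C5 stands between C3 and C6. C3 now holds four different groups, namely O7, fluorine, methyl and C5, and the product is drawn with one configuration at that centre. The vinyl group stays on C6 with its double bond intact, and the formal charges on N9 and O7 are gone from the drawn product. Between the partners and this product stands a saddle point at which the reacting atoms form a ring of five atoms. How high does it stand?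

Each number in a solvent rests on single points at the gas-phase geometries, in electronic energy at B3LYP-D3(BJ)/def2-SVP, and is set against the gas phase; the barrier is counted from the complex of the two partners; up to 0.5 kcal/mol counts as about the same. In the calculation, the cycloaddition has a barrier of 16.0 kcal/mol in the gas phase. In acetonitrile the conductor-like model lowers the barrier by 0.5 kcal/mol and SMD lowers it by 0.9 kcal/mol: the first counts as about the same as in the gas phase. In toluene the conductor-like model lowers the barrier by 0.2 kcal/mol and SMD lowers it by 0.2 kcal/mol: both count as about the same as in the gas phase. Between the two solvents in the conductor-like model the barrier differs by 0.3 kcal/mol, which counts as about the same. Charges are IAO charges. The labelled atoms are C6, N9 and O7 of the nitrile oxide unit and C3 and C5 of the alkene as drawn; at them C6-C5 and O7-C3 form, C6-N9 drops to a double bond, and C5-C3 drops to a single bond. Signs aside, the labelled atoms bear about as much charge at the transition state as at the reactant end of the path. In every 100 steps computed alike whose labelled atoms bear about as much charge, signs aside, at the transition state, acetonitrile in the conductor-like model lowers the barrier in 51, raises it in 16 and leaves it about the same in 33: this step belongs to the 33 with about the same barrier; in SMD acetonitrile lowers this step's barrier.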